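`[Ni:1]([CH2:5][CH2:3]c1c(cc(NS(=O)(=O)C)cc1)-c1nc2ncccc2o1)(<-[C:2]1N(c2c(C)cc(cc2C)C)CCN1c1c(C)cc(cc1C)C)[Cl:6]`

How high is the barrier that H3 must cross on its way from carbon to nickel? An answer begins with the drawing, and the whole step stands here: `[Ni:1]([CH2:5][CH2:3]c1c(cc(NS(=O)(=O)C)cc1)-c1nc2ncccc2o1)(<-[C:2]1N(c2c(C)cc(cc2C)C)CCN1c1c(C)cc(cc1C)C)[Cl:6]>>[NiH:1]<-1([Cl:6])(<-[CH:3](=[CH2:5]1)c1c(cc(cc1)NS(C)(=O)=O)-c1nc2ncccc2o1)<-[C:2]1N(CCN1c1c(cc(cc1C)C)C)c1c(C)cc(C)cc1C`

What happens here is a beta-hydride elimination at nickel. An arrow in the drawing marks a ligand atom that lends electrons to the metal, and neighbouring carbons with arrows are held side-on as one unit. The geometries and energies come from a neural network potential named OrbMol v2. At the start Ni1 bears a dimesityl imidazolidinylidene carbene and chloride. Reading outward from the metal, Ni1 also holds the chain C5-C3 through C5, a methylene carbon, while C3 is a methylene carbon bearing H3. C3 carries a benzene ring. That ring has a methanesulfonamide group on the carbon para to C3, and on a carbon ortho to C3 it has a fused pair of rings, an oxazole sharing an edge with a pyridine. In the drawing Ni1-H3 forms while C3-H3 breaks. In the end form, C3 and C5 make an alkene held on Ni1, with the sulfonamide arm and the fused rings in their old places.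

The drawing settles the connections and leaves several matters open. Does H3 already feel the metal at the start? The drawing omits it, but at the start H3 and C3 are already held by Ni1, an agostic contact. How do the ligands lie around Ni1 across the step? On Ni1, C5 lies opposite C2 at the start and the former H3 opposite Cl6 at the end, and no rearranged form was calculated. Which spin state applies? The complex was taken as a singlet throughout.

What does the transition state look like, and does H3 reach nickel early or late? At the saddle point Ni1-H3 reads 1.44 Å; it is 1.60 Å in the first minimum and 1.44 Å in the second minimum. What holds H3 and C3 at the outset? C3-H3 is 1.23 Å in the first minimum, and Ni1-C3 is 2.10 Å in the first minimum. No length is given for C3-H3 at the transition state, where the method is less certain. OrbMol v2 aims to copy ωB97M-V in def2-TZVPD. How do the neighbouring bonds respond as the chain becomes an alkene? Ni1-C5 is 1.89 Å in the first minimum and 2.01 Å in the transition state, and C5-C3 is 1.47 Å in the first minimum, 1.39 Å in the transition state and 1.36 Å in the second minimum. Ni1-C2 passes from 1.95 Å through 1.89 Å at the transition state to 1.85 Å, and in the first minimum Ni1-Cl6 is 2.18 Å, at the saddle point 2.23 Å, in the second minimum 2.25 Å.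

Which energies answer the opening question, and on what footing do they stand? The scale is gas-phase electronic energy, from the starting form, unless said otherwise; electronic energies were corrected by a small network trained on like steps at ωB97M-V/def2-TZVPD. The step meets a barrier of 3.2 kcal/mol in electronic energy. The barrier rests on a single starting conformer. The profile also holds a return barrier of 1.3 kcal/mol in electronic energy. The second minimum sits 1.9 kcal/mol above the first in electronic energy. How much weight can so small a barrier carry? In one direction, forward or back, the barrier lies near the method's error. The electronic energies hold no zero-point energy, and a hydrogen moves in this step. What do the thermal terms add? The calculation gives 3.3 kcal/mol as the free energy of activation at 298 K and one atmosphere (low modes treated after Grimme). The thermal terms were taken from the uncorrected potential. The free energy of the step at 298 K comes to 2.3 kcal/mol. This is a single step of the cycle, from a complex taken as formed.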